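The forecaster thought first of the lactone bridge across the ring of six carbons. The step as drawn is `O=[C:7]1[C@@H:4]2[CH:11]=[C:6](C(F)(F)F)[C@H:1]([O:3]1)[CH:10]=[C:5]2c1cccs1>>O=[C:7]=[O:3].FC(F)(F)[c:6]1[cH:11][cH:4][c:5](-c2cccs2)[cH:10][cH:1]1`. As drawn, from left to right, this step is a retro-Diels-Alder loss of carbon dioxide from the bicyclic adduct of a 2-pyrone and an alkyne. C1 carries O3 and C4 carries C7, the carbonyl carbon of the bridge. The trifluoromethyl group stands on C6 and the thienyl group on C5. Two bonds break, C1-O3 and C4-C7.

What should these two bonds do on the way up? The forecaster reasoned that they would stretch unequally and that the substituents would decide which went further. The forecaster mistakenly thought that stretching C4-C7 should let electron density at C4 spread through C5 onto the thienyl group, but C5 is the middle carbon of an allyl unit, so conjugation can carry that density to C10 and not to the thienyl group. Stretching C1-O3 should draw electron density away from C1 with the departing oxygen. The forecaster argued that the trifluoromethyl group on C6 would make that positive character costly. The forecaster concluded that C4-C7 would end up the longer of the two, and that C1-O3 would stay short of a full break.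

How high should the barrier be? The forecaster expected the trifluoromethyl group to raise the cost and the thienyl group to lower it. The forecaster reasoned that completion of the aromatic ring would outweigh both effects.

And what should the transition state look like? The forecaster assumed that both bonds would already be substantially stretched there. The forecaster concluded that the transition state would be central.

Now the saddle point itself. The calculation locates it with a single imaginary frequency of 547i cm-1, and the path runs in one stage. That motion stretches both breaking bonds. C4-C7 makes up 42% of the stretching of the two breaking bonds in the imaginary mode, and C1-O3 makes up 58% of the stretching of the two breaking bonds in the imaginary mode.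

How long is the carbon-carbon bond there? The optimised structures have C4-C7 measuring 1.55 Å at the reactant end of the path and C4-C7 measuring 1.74 Å at the transition state. The forecast of 2.25 Å for C4-C7 was 0.51 Å too long.

And the carbon-oxygen bond? The same path has C1-O3 measuring 1.46 Å at the reactant end of the path and C1-O3 measuring 1.93 Å at the transition state. The forecast of 2.02 Å for C1-O3 was 0.09 Å too long, which counts as a hit.

What does all this come to in energy? What follows is electronic energy at ωB97M-V/def2-TZVP on geometries from B3LYP-D3(BJ)/def2-SVP in the gas phase wherever nothing else is named, with each barrier counted from the reactant at its lowest located minimum. Across the whole step the calculation has a reaction energy in electronic energy between the separate, relaxed molecules of the two sides at ωB97M-V/def2-TZVP//B3LYP-D3(BJ)/def2-SVP in the gas phase that comes to -43.7 kcal/mol. The climb to the saddle point comes out as a 19.2 kcal/mol barrier in electronic energy above the reactant at its lowest located minimum at ωB97M-V/def2-TZVP//B3LYP-D3(BJ)/def2-SVP in the gas phase. The blind forecast of 27.0 kcal/mol for the barrier in electronic energy above the reactant at its lowest located minimum at ωB97M-V/def2-TZVP//B3LYP-D3(BJ)/def2-SVP in the gas phase was 7.8 kcal/mol too high.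

One question remains, the look of the transition state. Bond orders are Wiberg bond orders in the IAO basis and charges are IAO charges, at B3LYP-D3(BJ)/def2-SVP. For the two breaking bonds the saddle point shows a bond order of 0.66 for C4-C7 at the transition state and a bond order of 0.44 for C1-O3. Around the ring and in the bridge the same point has a bond order of 1.68 for C11-C6, a bond order of 1.57 for C5-C10 and a bond order of 1.40 for O3-C7. C4-C7 has covered 27% of the way to its product bond order, and C1-O3 has covered 50% of the way to its product bond order. The two breaking bonds have made 38% of their change in bond order on average. The optimised structure has a synchronicity of 0.69 at the transition state. The blind forecast that the transition state would be central does not hold: the transition state is early.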